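The cyanomethyl member: `C[CH2:6][OH:7].C[C:9](C)=[N:3]CC#N>>C[CH:6]=[O:7].C[CH:9](C)[NH:3]CC#N`. The methoxymethyl member: `C[CH2:6][OH:7].COC[N:3]=[C:9](C)C>>C[CH:6]=[O:7].COC[NH:3][CH:9](C)C`.

The two reactions shown share their class: either one, taken from left to right as drawn, is an uncatalysed transfer of two hydrogens from an alcohol to an imine.

In both the cyanomethyl member and the methoxymethyl member, ethanol stands on the left-hand side and acetaldehyde on the right-hand side. Beside ethanol on the left stands an imine in which C9 carries two methyl groups and is double-bonded to N3. Beside acetaldehyde on the right stands the corresponding secondary amine, in which C9 carries the former H6 and N3 carries the former H7; on the left, H6 is bonded to C6 and H7 to O7. Two bonds stand on the right-hand side that the left-hand side lacks, H6-C9 and H7-N3, and two are gone, H6-C6 and O7-H7. C6-O7 rises to a double bond, and C9-N3 drops to a single bond. The one group changed between the two is the substituent on N3: a cyanomethyl group in the cyanomethyl member, a methoxymethyl group in the methoxymethyl member. On each side of each reaction this group sits on N3, an atom whose bonds change, attached through its methylene carbon; the cyano group and the methoxy oxygen lie further off.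

Which member has the lower, that is the more negative, reaction energy is said only for differences above 1.0 kcal/mol; for both members the reaction energy is taken between the separate, relaxed molecules of the two sides, right-hand side less left-hand side; only the medium changes; the reaction energies stay electronic and at B3LYP-D3(BJ)/def2-SVP; structures are not part of the comparison: reactants and products are the gas-phase ones in both media.

Taken in the gas phase, the reaction energy is -7.4 kcal/mol in the cyanomethyl member's case and -8.0 kcal/mol in the methoxymethyl member's; the two differ by 0.6 kcal/mol: too close to call.

The reaction energies in a conductor-like polarizable continuum model of acetonitrile are -7.0 kcal/mol (the cyanomethyl member) and -5.9 kcal/mol (the methoxymethyl member); the difference comes to 1.1 kcal/mol, and the lower value belongs to the cyanomethyl member.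

The methoxymethyl member's reaction energy less the cyanomethyl member's equals the energy of an exchange on paper, in which the methoxymethyl member's reaction runs forwards and the cyanomethyl member's backwards.

The cyanomethyl member's reaction energy shifts by +0.4 kcal/mol between the gas phase and the conductor-like model of acetonitrile; the methoxymethyl member's shifts by +2.1 kcal/mol; with its sign, the difference is -0.6 kcal/mol before and +1.1 kcal/mol after the change, 1.7 kcal/mol apart.

The count for this class covers 133 pairs built from 123 reactions: the median shift of a reaction energy is 0.6 kcal/mol in size, the median change of a difference 0.5 kcal/mol; eight in ten differences change by 1.0 kcal/mol or less; 91 pairs can be ranked in the gas phase, and in the conductor-like model of acetonitrile the ranking is unchanged in 89, reversed in none and lost, as too close, in 2; the pairs counted for the class include this pair.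

For one more pair from the class, take the difference as it stands in the gas phase and use that value in the conductor-like model of acetonitrile: eight pairs out of ten stay within 1.0 kcal/mol; of the 91 ranked pairs the ranking survives in 89; a difference changes by 0.5 kcal/mol in the median, a reaction energy on its own shifts by 0.6 kcal/mol: more, though not twice as much; agreement between the two settings is counted; the accuracy of the continuum model is a separate matter.

Carried over unchanged, this pair's difference would be off by 1.7 kcal/mol, outside the 1.0 kcal/mol allowed; in the gas phase no lower member can be named, while in the conductor-like model of acetonitrile the cyanomethyl member lies lower.

How often such an estimate holds was counted on some computed cases of the class; for further cases it may hold less often.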